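In `[N-:7]=[N+:8]=[O:2].C[C:9]#[C:1]C1CCCC1>>C[c:9]1[n:7][n:8][o:2][c:1]1C1CCCC1`, a methyl group sits on C9 of the alkyne and a cyclopentyl group sits on C1. The other partner carries no group at all: its chain runs from N7 through N8 to O2.

As drawn, from left to right, this step is a 1,3-dipolar cycloaddition of nitrous oxide to an alkyne.

What does the chain bring to the reaction? As drawn, N7 carries a formal negative charge, N8 carries a formal positive charge, and O2 is neutral. O2-N8 and N8-N7 are both drawn as double bonds.

Which bonds are new? Two bonds form. O2-C1 joins the oxygen end of the chain to the carbon with the cyclopentyl group, and N7-C9 joins the nitrogen end to the carbon with the methyl group. At the saddle point, the reacting atoms form a ring of five atoms.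

What is new in the product? The formal charges are gone, and C1 now bears O2 and the cyclopentyl group, while C9 bears N7 and the methyl group. O2-N8, N8-N7 and C1-C9, drawn double or triple on the left, are bonds of the new ring on the right.

Both barriers count from the separated molecules, at B3LYP-D3(BJ)/def2-SVP in the gas phase, with geometries and harmonic frequencies of that level; in this class two molecules meet at the saddle point.

Zero-point energy is what a molecule's vibrations keep at absolute zero; a barrier takes in its change from starting point to saddle point.

This step's barrier goes from 22.7 kcal/mol in electronic energy to 23.4 kcal/mol with zero-point energy: by +0.7 kcal/mol.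

119 steps of the class are counted: their median correction is +0.6 kcal/mol, and four of five run from +0.5 kcal/mol to +0.7 kcal/mol; this step's correction lies at the upper end of that range.

For a further step of the class: its electronic barrier plus 0.6 kcal/mol, margin 0.1 kcal/mol: enough in at least four of five counted steps.

The rule's answer for this step is 23.3 kcal/mol, the calculated barrier 23.4 kcal/mol; they part by 0.1 kcal/mol: inside the margin.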